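Reading the groups straight off the drawing: `C[B:3](C)[C@@H:8]1[CH:2]=[CH:1][CH:4]=[C:9]1c1cccc(Cl)c1>>C[B:3](C)[C@:9]1(c2cccc(Cl)c2)[CH:8]=[CH:2][CH:1]=[CH:4]1`. The reactant carries a dimethylboryl group on C8 and a meta-chlorophenyl group on C9, its direct neighbour in a five-membered carbon ring. C8 is the one saturated ring carbon: it bears boron B3 and one hydrogen. C9 bears the aryl group and no hydrogen. C2, C1 and C4 complete the ring, with one hydrogen each. Going round from C8, the ring runs C2, C1, C4, C9 and closes back on C8, with double bonds between C2 and C1 and between C4 and C9. Boron B3 holds three carbons in the reactant: its two methyl groups and C8. The aryl ring carries chlorine as its only substituent. As drawn, from left to right, this step is a [1,5]-sigmatropic shift of a boryl group around a cyclopentadiene ring. Boron is the atom that changes place: B3-C8 breaks and B3-C9 forms, in the same step, between two adjacent ring carbons. The two methyl groups stay on boron, and the aryl group stays on C9. The double bonds of the ring change place as well. C8-C2 rises to a double bond and C4-C1 rises to a double bond. C9-C4 drops to a single bond and C1-C2 drops to a single bond. No atom enters or leaves, so reactant and product are isomers. The product has a new cyclopentadiene ring whose saturated carbon is C9, now bearing both boron and the aryl group, while C8 keeps its hydrogen as a double-bonded ring carbon. B3LYP-D3(BJ)/def2-SVP for energies, geometries and harmonic frequencies alike, an ideal gas at 298.15 K and 1 atm; in this class one molecule passes through the saddle point, and barriers count from the reactant at its lowest located minimum. The Gibbs free energy of activation is the electronic barrier plus the changes in zero-point energy and thermal enthalpy, plus the entropy term, which is minus the temperature times the change in entropy. 9.7 kcal/mol in electronic energy, 10.7 kcal/mol in free energy: a correction of +1.0 kcal/mol. By itself the entropy term is +1.7 kcal/mol: on one molecule's way to the saddle point, translation and nearly all rotation stay as they were. Over 46 counted reactions of the class: a median of +0.8 kcal/mol, +0.3 kcal/mol to +1.2 kcal/mol for four in five; here it lies inside that range. Among these reactions a correction of +0.8 kcal/mol brought the electronic barrier to the one in free energy, within a margin of 0.5 kcal/mol, in at least four cases in five. Here: 10.5 kcal/mol by the sum, 10.7 kcal/mol by the calculation: 0.2 kcal/mol apart, inside the margin.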